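Groups on the reacting carbons, straight off the drawing of `C[Si](C)(C)OC[C:4]#[CH:9]`: C9 is the terminal end of the triple bond and carries one hydrogen of its own and nothing else. C4 is the internal end and carries a methylene group. That methylene is bound to an oxygen, and the oxygen is bound to a silicon with three methyl groups on it, so plain `C#CCO[Si](C)(C)C` is the trimethylsilyl ether of propargyl alcohol. The methylene, the oxygen and the silicon keep all their bonds as drawn.

The other molecule is diimide, `[NH:1]=[NH:5]`: two nitrogens, N1 and N5, joined by a double bond, with one hydrogen on each, H1 on N1 and H5 on N5. It carries no other substituent.

What happens at these atoms: H1-N1 and N5-H5 break, H1-C9 and H5-C4 form, C9-C4 goes from triple as drawn to double, and N1-N5 goes from double to triple.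

Two molecules come out. One is dinitrogen, `[N:1]#[N:5]`, which keeps neither hydrogen. The other is `C[Si](C)(C)OC[CH:4]=[CH2:9]`, plain `C=CCO[Si](C)(C)C`, the trimethylsilyl ether of allyl alcohol. In it C9 is a methylene end, carrying its own hydrogen plus the former H1. C4 carries the former H5 and still holds the methylene group with the oxygen and the trimethylsilyl group on it. Worth keeping straight for later: the two alkyne carbons each pick up one hydrogen, and the silyl ether chain ends up on the internal carbon of the new double bond, with the terminal carbon bare of any substituent.

For this reaction's class there is a card, counted over 43 reactions that we computed ourselves; as drawn, each is a diimide reduction of an alkyne, and each has a path that joins its two ends; all of them pair diimide in its cis form with ethyne or another terminal alkyne. At ωB97M-V/def2-TZVP//B3LYP-D3(BJ)/def2-SVP in the gas phase, all energies are electronic; a barrier counts from the separated molecules. Eight of ten barriers of the card lie between 2.1 kcal/mol and 3.9 kcal/mol; the median is 3.4 kcal/mol. The card's test on itself: each member is left out in turn and given the median of the others; the mean absolute error is 0.6 kcal/mol, and 95% of the estimates lie within two kcal/mol. For this reaction the estimate, the median of the other members, is 3.4 kcal/mol. Calculated, the barrier is 2.2 kcal/mol. Against the card's middle eight tenths this barrier lies at the span's lower edge. At 1.2 kcal/mol too high, the estimate's miss is larger than the card's mean error of 0.6 kcal/mol. At the saddle point, for H1-C9 eight of ten of the card's reactions have 1.67 Å to 1.75 Å, the card estimates 1.72 Å, and the calculation gives 1.74 Å; for H5-C4 eight of ten of the card's reactions have 1.72 Å to 1.78 Å, the card estimates 1.75 Å, and the calculation gives 1.76 Å; for H1-N1 eight of ten of the card's reactions have 1.11 Å to 1.13 Å, the card estimates 1.11 Å, and the calculation gives 1.11 Å; for N5-H5 eight of ten of the card's reactions have 1.10 Å to 1.11 Å, the card estimates 1.11 Å, and the calculation gives 1.11 Å. By how far its bonds have changed, this is an early transition state.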